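Let us start with what the drawing tells us. The first molecule, `CO[C:3]1=[CH:1][CH:9]=[CH:6]C1`, is a five-membered carbocycle with two double bonds in a row, C3-C1 and C9-C6, joined through the single bond C1-C9. C3 carries a methoxy group; C6 carries only hydrogen, and a ring methylene links C6 back to C3. The second molecule, `N#C/[CH:5]=[CH:7]/C#N`, is an alkene, C5-C7, with a cyano group on each carbon, the two on opposite sides of the double bond.

With labels the whole change is `CO[C:3]1=[CH:1][CH:9]=[CH:6]C1.N#C/[CH:5]=[CH:7]/C#N>>CO[C@:3]12C[C@H:6]([CH:9]=[CH:1]1)[C@@H:7](C#N)[C@@H:5]2C#N`. Two bonds form: C3-C5 is a new bond at the carbon that bears the methoxy group, and C6-C7 is a new bond at the unsubstituted end. Within the ring, C3-C1 drops to a single bond, C9-C6 drops to a single bond, and C1-C9 rises to a double bond. In the alkene, C5-C7 drops to a single bond. At the saddle point the reacting atoms form a ring of six atoms. The product `CO[C@@]12C=C[C@@H](C1)[C@@H](C#N)[C@@H]2C#N` is bicyclic, with the methylene as a bridge of one carbon and the two cyano groups on neighbouring carbons.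

Now the questions we want to put on the board. How high is the barrier for this step? How far does that number depend on the level at which we evaluate it? And what does each level give for the reaction energy?

The convention comes before any number: what follows is electronic energy at B3LYP-D3(BJ)/def2-SVP in the gas phase wherever nothing else is named, with each barrier counted from the separated molecules. The saddle point and the minima on both sides were optimised there, and every other level is a single point on those structures.

At the geometry's own level we get a barrier in electronic energy above the separated molecules at B3LYP-D3(BJ)/def2-SVP in the gas phase that comes to 3.2 kcal/mol. For the two sides of the step the same calculation finds a -24.0 kcal/mol reaction energy in electronic energy between the separate, relaxed molecules of the two sides at B3LYP-D3(BJ)/def2-SVP in the gas phase.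

We take the change of basis set next. The result is a barrier in electronic energy above the separated molecules at B3LYP-D3(BJ)/6-31G(d)//B3LYP-D3(BJ)/def2-SVP in the gas phase that comes to 2.2 kcal/mol. Against our starting level, going from B3LYP-D3(BJ)/def2-SVP to B3LYP-D3(BJ)/6-31G(d)//B3LYP-D3(BJ)/def2-SVP, in electronic energy in the gas phase, lowers the barrier, counted from the separated molecules, by 1.1 kcal/mol. Beside it stands a -25.1 kcal/mol reaction energy in electronic energy between the separate, relaxed molecules of the two sides at B3LYP-D3(BJ)/6-31G(d)//B3LYP-D3(BJ)/def2-SVP in the gas phase.

Then the next name on our list. Here we find a barrier in electronic energy above the separated molecules at PBE0-D3(BJ)/def2-TZVP//B3LYP-D3(BJ)/def2-SVP in the gas phase that comes to 2.5 kcal/mol. As for the shift, going from B3LYP-D3(BJ)/def2-SVP to PBE0-D3(BJ)/def2-TZVP//B3LYP-D3(BJ)/def2-SVP, in electronic energy in the gas phase, moves the barrier, counted from the separated molecules, by 0.7 kcal/mol, which counts as about the same. The two sides are separated by a -29.7 kcal/mol reaction energy in electronic energy between the separate, relaxed molecules of the two sides at PBE0-D3(BJ)/def2-TZVP//B3LYP-D3(BJ)/def2-SVP in the gas phase.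

One level remains. It yields a barrier in electronic energy above the separated molecules at ωB97X-D/def2-SVP//B3LYP-D3(BJ)/def2-SVP in the gas phase that comes to 6.1 kcal/mol, and with it comes a -31.8 kcal/mol reaction energy in electronic energy between the separate, relaxed molecules of the two sides at ωB97X-D/def2-SVP//B3LYP-D3(BJ)/def2-SVP in the gas phase. For the shift, going from B3LYP-D3(BJ)/def2-SVP to ωB97X-D/def2-SVP//B3LYP-D3(BJ)/def2-SVP, in electronic energy in the gas phase, raises the barrier, counted from the separated molecules, by 2.9 kcal/mol.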